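How high is the barrier of the step `CC(/[CH:7]=[CH:9]/[C@]12[C@](CCCC1(C)C)(O2)C)=O.[CH:3]1C[CH:2]=[CH:4][CH:6]=1.c1c(NC(NC2CCCCC2)=S)cc(cc1C(F)(F)F)C(F)(F)F>>CC1(C)[C@@]2([C@@H:9]3[C@@H:3]4C[C@@H:2]([CH:4]=[CH:6]4)[C@H:7]3C(=O)C)O[C@@]2(C)CCC1.FC(c1cc(C(F)(F)F)cc(c1)NC(=S)NC1CCCCC1)(F)F`, and how long are C9-C3 and C7-C2 at its transition state?

The forecaster pictured a single step in which the cyclopentadiene would add across the carbon-carbon double bond of the substrate. The forecaster saw the structures, the bonds that change, the method and the questions, and no number. It reasoned that the aryl cyclohexyl thiourea would stay unchanged and would hold the ketone oxygen. It judged C7 to be the carbon next to the acetyl group and C9 the carbon carrying the epoxide ring. The forecaster reasoned that the ketone would draw electron density from the alkene and that the electron-poor aryl thiourea would strengthen this pull. That pull should make C9 the more electrophilic end of the alkene, with the largest acceptor orbital coefficient. Bond formation should therefore be further along at C9-C3 than at C7-C2.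

The forecaster argued that the epoxide carbon would work against this. It thought that this fully substituted carbon would hinder the approach of the diene to C9, given the gem-dimethyl group on the neighbouring ring. That hindrance should keep C9-C3 from becoming very short and should limit the difference between C9-C3 and C7-C2. The inductive pull of the epoxide oxygen was thought to add only slight activation.

The forecaster reasoned that the cyclopentadiene would be a very reactive, pre-organised diene. It expected the hold of the thiourea on the ketone to reduce the barrier, and it expected the disubstituted alkene and the bulk around C9 to increase it. It argued that the dispersion contact between the partners would be largely retained in the transition state and would give no offset to the barrier.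

In kind, the step is a Diels-Alder reaction of an unsaturated carbonyl compound with a thiourea beside it. The origin of both energies and geometries is OrbMol v2, which is a neural network potential. The potential approximates ωB97M-V/def2-TZVPD. Geometries and energies both carry a correction from a small network trained on like steps at the potential's target DFT level. In what comes next, counting starts at the starting minimum, in gas-phase electronic energy; at the reactant end the molecules lie together as a single complex.

For the height of the step, the calculation returns a barrier that comes to 19.8 kcal/mol. The blind guess of 16.0 kcal/mol for the barrier turned out 3.8 kcal/mol too low. The step as a whole comes with a -17.6 kcal/mol reaction energy between the two end minima, with the products together as one complex. One arrangement and conformer of the partners was followed, and a lower one may exist.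

In the product C9 is bonded to C3 and C7 to C2, and the double bond of the new ring lies between C4 and C6. Bond orders are Wiberg's, from GFN2-xTB. The saddle point shows C9-C3 with a bond order of 0.39 at the transition state and C7-C2 with a bond order of 0.20. For the alkene carbons of the substrate there is C7-C9 with a bond order of 1.42. The ring of the cyclopentadiene has C3-C6 with a bond order of 1.42, C6-C4 with a bond order of 1.39 and C4-C2 with a bond order of 1.51.

Now the lengths. The optimised structures give C9-C3 of length 2.09 Å in the transition state and a C9-C3 distance of 1.57 Å at the end of the path. The blind forecast of 2.12 Å for C9-C3 at the saddle point lay 0.03 Å too long. The bond at C7 comes out with C7-C2 measuring 2.40 Å in the transition structure and a C7-C2 distance of 1.57 Å at the product end. The blind forecast of 2.50 Å for C7-C2 at the saddle point ended up 0.10 Å too long. A hydrogen bond that is not drawn joins a hydrogen on nitrogen of the aryl cyclohexyl thiourea to a carbonyl oxygen at all three points.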